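What happens in `N#Cc1cccc([C:4]([CH2:5][CH2:2][CH:9]=[CH2:6])=[CH2:7])c1>>N#Cc1cccc([C:4](=[CH2:5])[CH2:7][CH2:6][CH:9]=[CH2:2])c1`, how high is the barrier, and what does the transition state look like?

The forecaster thought that the two sides were one compound with its atoms relabelled. It reasoned that the transition state must then sit symmetrically between them. It expected a central transition state, with the breaking bond and the forming bond of equal length. The forecaster assumed that the aryl ring would leave this symmetry intact, because it sat on the mirror plane between the two changing bonds. The forecaster reasoned that the aryl ring on C4 would spread out the radical-like character of that middle carbon. That should lower the barrier, so it expected a value below that of the unsubstituted parent. The same effect should tighten the transition state, and the forecaster thought both partial bonds would be somewhat shorter than in the parent. The forecaster judged that the cyano group would change the barrier very little, because it sat meta to the attachment point.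

The step drawn here, read from left to right, is a Cope rearrangement.

The molecules on the two sides of this step are the same, though atoms have changed places: the step is degenerate.

Now look at the drawing with your own eyes, bond by bond. The aryl ring with its cyano group hangs on C4. Follow the chain of six carbons: C7, C4, C5, C2, C9, C6. On the left, the double bonds stand at C4-C7 and C6-C9. On the right, they stand at C5-C4 and C9-C2. So C2-C5 breaks and C6-C7 forms. C9-C2 and C5-C4 rise to double bonds. C6-C9 and C4-C7 drop to single bonds.

You asked about the height, so take the energy next. A word first on how heights are counted: unless something else is named, barriers are counted from the reactant at its lowest located minimum and given in electronic energy, in the gas phase, at ωB97M-V/def2-TZVP//B3LYP-D3(BJ)/def2-SVP. Across the step, the calculation has a reaction energy that comes to 0.0 kcal/mol in electronic energy between the reactant and the product, each at its lowest located minimum at ωB97M-V/def2-TZVP//B3LYP-D3(BJ)/def2-SVP in the gas phase. The climb between those ends comes out as a 36.5 kcal/mol barrier in electronic energy above the reactant at its lowest located minimum at ωB97M-V/def2-TZVP//B3LYP-D3(BJ)/def2-SVP in the gas phase. The blind forecast of 31.0 kcal/mol for the barrier in electronic energy above the reactant at its lowest located minimum at ωB97M-V/def2-TZVP//B3LYP-D3(BJ)/def2-SVP in the gas phase lies 5.5 kcal/mol under the calculated value.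

Now for the geometry. At the saddle point the six reacting atoms form a ring, arranged roughly as in the chair form of cyclohexane. The calculation locates this point with a single imaginary frequency of 368i cm-1, and the path runs in one stage.

Begin with the forming bond, which ends up at C6-C7 at 1.54 Å at the product end of the path. The optimised saddle point has C6-C7 at 1.79 Å at the transition state. The forecast of 1.93 Å for C6-C7 is 0.14 Å longer than the calculated value and counts as a hit.

Turn then to the breaking bond, which starts from C2-C5 at 1.54 Å at the reactant end of the path. In the saddle-point structure we find C2-C5 at 1.78 Å at the transition state. The forecast of 1.93 Å for C2-C5 is 0.15 Å longer than the calculated value and counts as a hit. C6-C7 at the transition state, 1.79 Å, and C2-C5, 1.78 Å, are about the same.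

Length is one measure of the geometry, and bonding is another. For that second view, note that by bond order is meant the Wiberg bond order in the IAO basis, by charge the IAO charge, at B3LYP-D3(BJ)/def2-SVP. The saddle point has C6-C7 with a bond order of 0.68 at the transition state, alongside C2-C5 with a bond order of 0.68. The bonds drawn double on the left stand at C6-C9 with a bond order of 1.31 and C4-C7 with a bond order of 1.26. Those drawn double on the right stand at C9-C2 with a bond order of 1.30 and C5-C4 with a bond order of 1.25.

Charge gives one further view of the two end carbons. The path starts with -0.29 e on C6 at the reactant end of the path and -0.29 e on C7. The saddle point then carries -0.24 e on C6 at the transition state and -0.24 e on C7.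

Now to your last question, the look of the transition state. Of the stretching of the two forming and breaking bonds in the imaginary mode, C6-C7 makes up 54%, and of the stretching of the two forming and breaking bonds in the imaginary mode, C2-C5 makes up 46%. C6-C7 stands at 68% of its change in bond order at the transition state, and C2-C5 stands at 31% of its change in bond order. C6-C7 is further along than C2-C5 at the transition state. The two forming and breaking bonds have made 50% of their change in bond order on average at the transition state. The blind forecast that the transition state would be central holds: the transition state is central.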